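How high is the barrier for closing this chain into a ring, and what happens to that number when I change the level of theory?

Start with the drawing: `CC(=O)O[C:11](/[CH:10]=[CH:9]\[CH:6]=[CH:1]/[C:7](C)=[CH2:2])=[CH2:3]>>CC(=O)O/[C:11]1=[CH:10]/[CH:9]=[CH:6]\[CH:1]=[C:7](\C)[CH2:2][CH2:3]1`. The chain ends in two methylene carbons, C2 and C3. C2 sits on C7, which carries a methyl group, and C3 sits on C11, which carries the acetoxy group through its oxygen. C2-C3 forms, and that one new bond closes a ring of eight carbons with C7 and C11 in it. The double bonds shift as well: C7-C1, C6-C9 and C10-C11 each rise to a double bond, while C2-C7, C1-C6, C9-C10 and C11-C3 each drop to a single bond.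

As drawn, from left to right, this step is an 8 pi electrocyclic ring closure of an octatetraene. The barrier is counted from the lowest conformer of the tetraene; the reactant end of the computed path is a coiled form of the chain that lies above that conformer, so the small height over that end is not the barrier of the reaction.

So two questions are open: how high is the barrier, and how far does its value differ from level to level? The saddle point and the minima on both sides were optimised at B3LYP-D3(BJ)/def2-SVP, and every other level here is a single point on those geometries. For the numbers ahead, the level is B3LYP-D3(BJ)/def2-SVP in the gas phase, the energies are given in electronic energy and a barrier is counted from the reactant at its lowest located minimum, unless something else is named. On the geometry's own level, the calculation arrives at a barrier that comes to 7.1 kcal/mol in electronic energy above the reactant at its lowest located minimum at B3LYP-D3(BJ)/def2-SVP in the gas phase. The step comes with a reaction energy of -18.3 kcal/mol in electronic energy between the reactant and the product, each at its lowest located minimum at B3LYP-D3(BJ)/def2-SVP in the gas phase.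

What do the single points give? The opening one has a barrier that comes to 9.6 kcal/mol in electronic energy above the reactant at its lowest located minimum at B3LYP/6-31G(d)//B3LYP-D3(BJ)/def2-SVP in the gas phase. Its energy for the whole step is a reaction energy of -16.7 kcal/mol in electronic energy between the reactant and the product, each at its lowest located minimum at B3LYP/6-31G(d)//B3LYP-D3(BJ)/def2-SVP in the gas phase. Set against B3LYP-D3(BJ)/def2-SVP, B3LYP/6-31G(d)//B3LYP-D3(BJ)/def2-SVP raises the barrier, counted from the reactant at its lowest located minimum, by 2.5 kcal/mol; both barriers are in electronic energy in the gas phase.

Its counterpart brings a barrier that comes to 6.8 kcal/mol in electronic energy above the reactant at its lowest located minimum at B3LYP-D3(BJ)/6-31G(d)//B3LYP-D3(BJ)/def2-SVP in the gas phase. For the whole step it has a reaction energy of -18.4 kcal/mol in electronic energy between the reactant and the product, each at its lowest located minimum at B3LYP-D3(BJ)/6-31G(d)//B3LYP-D3(BJ)/def2-SVP in the gas phase. Set against B3LYP-D3(BJ)/def2-SVP, B3LYP-D3(BJ)/6-31G(d)//B3LYP-D3(BJ)/def2-SVP moves the barrier, counted from the reactant at its lowest located minimum, by 0.3 kcal/mol: the two values count as about the same; both barriers are in electronic energy in the gas phase.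

Now a change of functional alone, which leads to a barrier that comes to 6.2 kcal/mol in electronic energy above the reactant at its lowest located minimum at PBE0-D3(BJ)/def2-SVP//B3LYP-D3(BJ)/def2-SVP in the gas phase. Beside it stands a reaction energy of -24.2 kcal/mol in electronic energy between the reactant and the product, each at its lowest located minimum at PBE0-D3(BJ)/def2-SVP//B3LYP-D3(BJ)/def2-SVP in the gas phase. Set against B3LYP-D3(BJ)/def2-SVP, PBE0-D3(BJ)/def2-SVP//B3LYP-D3(BJ)/def2-SVP moves the barrier, counted from the reactant at its lowest located minimum, by 0.9 kcal/mol: the two values count as about the same; both barriers are in electronic energy in the gas phase.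

The remaining two single points each change functional and basis set at once. One of them has a barrier that comes to 11.1 kcal/mol in electronic energy above the reactant at its lowest located minimum at ωB97M-V/def2-TZVP//B3LYP-D3(BJ)/def2-SVP in the gas phase. The step there comes with a reaction energy of -21.2 kcal/mol in electronic energy between the reactant and the product, each at its lowest located minimum at ωB97M-V/def2-TZVP//B3LYP-D3(BJ)/def2-SVP in the gas phase. Set against B3LYP-D3(BJ)/def2-SVP, ωB97M-V/def2-TZVP//B3LYP-D3(BJ)/def2-SVP raises the barrier, counted from the reactant at its lowest located minimum, by 4.0 kcal/mol; both barriers are in electronic energy in the gas phase.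

The other has a barrier that comes to 10.1 kcal/mol in electronic energy above the reactant at its lowest located minimum at ωB97X-D/6-311+G(d,p)//B3LYP-D3(BJ)/def2-SVP in the gas phase. Its energy for the step is a reaction energy of -21.6 kcal/mol in electronic energy between the reactant and the product, each at its lowest located minimum at ωB97X-D/6-311+G(d,p)//B3LYP-D3(BJ)/def2-SVP in the gas phase. Set against B3LYP-D3(BJ)/def2-SVP, ωB97X-D/6-311+G(d,p)//B3LYP-D3(BJ)/def2-SVP raises the barrier, counted from the reactant at its lowest located minimum, by 3.0 kcal/mol; both barriers are in electronic energy in the gas phase.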